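I start with what is drawn. One partner is `Cl[C:9]#[N+:2][O-:3]`: a chlorine sits on C9, C9 is triply bonded to the positive N2, and N2 carries the negative O3. The other is `O=C(c1ccco1)[CH:4]=[CH2:6]`: C4 bears a ketone carbonyl that leads on to a furan ring, and C6 is a bare methylene end. The product is `O=C(c1ccco1)[C@@H:4]1[O:3][N:2]=[C:9](Cl)[CH2:6]1`. I read off what must happen. C9-C6 forms. O3-C4 forms. C9-N2 drops to a double bond. C6-C4 drops to a single bond. The reacting atoms C9, N2, O3, C4 and C6 make a ring of five at the saddle point, and the enone is s-cis there.

Now the questions. How high is the barrier? And which number do I mean when I say that word?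

I fix the convention: barriers are counted from the separated molecules; unless something else is named they are given in electronic energy, in the gas phase, at ωB97M-V/def2-TZVP//B3LYP-D3(BJ)/def2-SVP. On that footing the saddle point stands for a 5.4 kcal/mol barrier in electronic energy above the separated molecules at ωB97M-V/def2-TZVP//B3LYP-D3(BJ)/def2-SVP in the gas phase.

Next, the kind of energy, one at a time. With vibrations at rest included, I get a 6.3 kcal/mol barrier in electronic energy with zero-point energy above the separated molecules at ωB97M-V/def2-TZVP//B3LYP-D3(BJ)/def2-SVP in the gas phase. The thermal step comes next, and going from electronic energy to enthalpy at B3LYP-D3(BJ)/def2-SVP in the gas phase moves the barrier, counted from the separated molecules, by 0.0 kcal/mol, which counts as about the same. Then the free energy, which gives a 19.4 kcal/mol barrier in free energy (harmonic, 1 atm) above the separated molecules at ωB97M-V/def2-TZVP//B3LYP-D3(BJ)/def2-SVP in the gas phase. The size of that step is clear, for going from electronic energy to free energy (harmonic, 1 atm) at B3LYP-D3(BJ)/def2-SVP in the gas phase raises the barrier, counted from the separated molecules, by 14.0 kcal/mol.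

What about the soft vibrations? In the treatment after Grimme each vibration's entropy is placed between that of a harmonic oscillator and that of a free rotor, closer to the rotor the softer the vibration is, while zero-point energy and enthalpy stay harmonic. That treatment yields a 19.1 kcal/mol barrier in free energy (low modes after Grimme, 1 atm) above the separated molecules at ωB97M-V/def2-TZVP//B3LYP-D3(BJ)/def2-SVP in the gas phase. I change the standard state and keep that treatment, and arrive at a 17.2 kcal/mol barrier in free energy (low modes after Grimme, 1 M) above the separated molecules at ωB97M-V/def2-TZVP//B3LYP-D3(BJ)/def2-SVP in the gas phase.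

Now I hold the geometries and change the level. Side by side, the barrier in electronic energy above the separated molecules in the gas phase, always with the saddle point and the minima on both sides as optimised at B3LYP-D3(BJ)/def2-SVP, comes to 0.6 kcal/mol at B3LYP-D3(BJ)/def2-SVP, 5.1 kcal/mol at B3LYP/6-31G(d), -0.9 kcal/mol at B3LYP-D3(BJ)/6-31G(d), 4.5 kcal/mol at M06-2X/6-31G(d) and 5.4 kcal/mol at ωB97M-V/def2-TZVP. I take the shifts against the geometry's own level in turn. One functional without the correction: going from B3LYP-D3(BJ)/def2-SVP to B3LYP/6-31G(d)//B3LYP-D3(BJ)/def2-SVP, in electronic energy in the gas phase, raises the barrier, counted from the separated molecules, by 4.5 kcal/mol. With it: going from B3LYP-D3(BJ)/def2-SVP to B3LYP-D3(BJ)/6-31G(d)//B3LYP-D3(BJ)/def2-SVP, in electronic energy in the gas phase, lowers the barrier, counted from the separated molecules, by 1.6 kcal/mol. The remaining functional: going from B3LYP-D3(BJ)/def2-SVP to M06-2X/6-31G(d)//B3LYP-D3(BJ)/def2-SVP, in electronic energy in the gas phase, raises the barrier, counted from the separated molecules, by 3.9 kcal/mol.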